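`COCO[C:1](=[O:3])[N:7](C)[Si:6](C)(C)C>>COCO/[C:1]([O:3][Si:6](C)(C)C)=[N:7]\C`

`CCO[C:1](=[O:3])[N:7](C)[Si:6](C)(C)C>>CCO/[C:1]([O:3][Si:6](C)(C)C)=[N:7]\C`

The two reactions shown share their class: either one, taken from left to right as drawn, is a 1,3-shift of a silyl group from nitrogen to oxygen.

The methoxymethyl member and the ethyl member share one reacting core, the atoms C1, O3, N7 and Si6. On the left-hand side of each reaction, C1 is doubly bonded to O3 and singly bonded to N7, and it also carries an unlabelled oxygen. N7 bears a methyl group and Si6, the silicon of a trimethylsilyl group. The right-hand side of each reaction has a new bond, Si6-O3, which places the trimethylsilyl group on O3. The Si6-N7 bond is lost. N7-C1 rises to a double bond, and C1-O3 drops to a single bond. The one changed group is the substituent on the unlabelled oxygen. In the methoxymethyl member it is a methoxymethyl group, a methylene carbon that bears a methoxy group; in the ethyl member it is an ethyl group, a methylene carbon that bears a methyl group. On both sides of both reactions, that methylene carbon is bonded to the unlabelled oxygen, which places it two bonds from C1 and three bonds from O3 and from N7.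

Right-hand side less left-hand side, taken between the reactant and the product, each at its lowest located minimum: that is either member's reaction energy; structures are not part of the comparison: reactants and products are those of B3LYP-D3(BJ)/def2-SVP, and so are the harmonic frequencies; only the kind of energy changes; level and medium stay B3LYP-D3(BJ)/def2-SVP and the gas phase; a difference of 1.0 kcal/mol or less is too close to call; above that, the lower reaction energy is the more negative or less positive one; in the zero-point-corrected energy each molecule's electronic energy is raised by the zero-point energy of its harmonic vibrations. The methoxymethyl member's reaction energy in electronic energy amounts to 10.6 kcal/mol, the ethyl member's to 11.7 kcal/mol: the methoxymethyl member is lower in reaction energy by 1.1 kcal/mol. In the zero-point-corrected energy, 9.8 kcal/mol is computed as the reaction energy of the methoxymethyl member, 10.9 kcal/mol as that of the ethyl member, so that the methoxymethyl member lies 1.1 kcal/mol lower. The ethyl member's reaction energy less the methoxymethyl member's equals the energy of an exchange on paper, in which the ethyl member's reaction runs forwards and the methoxymethyl member's backwards. From electronic energy to the zero-point-corrected energy, -0.8 kcal/mol is the shift of the methoxymethyl member's reaction energy and -0.8 kcal/mol that of the ethyl member's: the difference stays at +1.1 kcal/mol, the same to the tenth. For this class the count runs over 216 pairs, which draw on 160 reactions: signs aside, the median is 0.4 kcal/mol for a reaction energy's shift and 0.2 kcal/mol for a difference's change, and 0.3 kcal/mol bounds the change in eight pairs out of ten; of 95 pairs with a lower member in electronic energy, that member is still the lower in the zero-point-corrected energy in 87, the other one in none, and the call is too close in 8; that count includes this pair. If the pair is a new one of this class, the difference in electronic energy serves as the estimate in the zero-point-corrected energy, to within 0.3 kcal/mol eight times out of ten; of the 95 ranked pairs the ranking survives in 87; one reaction energy alone shifts by 0.4 kcal/mol in the median, at least double the 0.2 kcal/mol of a difference; the counts compare one setting with the other and give no verdict on the harmonic treatment. The rule holds exactly here: the difference is the same to the tenth at both settings; the methoxymethyl member stays the lower member, in electronic energy and in the zero-point-corrected energy.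

How often such an estimate holds was counted on some computed cases of the class; for further cases it may hold less often.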